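Six atoms make up the ring in which the bonds change, four from one molecule and two from the other. The diene `COC/[CH:8]=[CH:7]/[CH:2]=[CH2:4]` brings C8, C7, C2 and C4, and the dienophile `CO/[CH:6]=[CH:1]/C#N` brings C6 and C1. C8 bears the methoxymethyl group, and C4 is a methylene end. C6 bears the methoxy group, and C1 bears the cyano group.

What has to be known at the outset is which carbon meets which, and the drawn structures leave two answers open. One pairing, called ortho, is `COC/[CH:8]=[CH:7]/[CH:2]=[CH2:4].CO/[CH:6]=[CH:1]/C#N>>COC[C@H:8]1[CH:7]=[CH:2][CH2:4][C@@H:6](OC)[C@@H:1]1C#N`, where C4-C6 and C8-C1 form. The other, called meta, is `COC/[CH:8]=[CH:7]/[CH:2]=[CH2:4].CO/[CH:6]=[CH:1]/C#N>>COC[C@H:8]1[CH:7]=[CH:2][CH2:4][C@H:1](C#N)[C@H:6]1OC`, where C4-C1 and C8-C6 form. On either pairing, C2-C7 rises to a double bond, C4-C2 drops to a single bond, C7-C8 drops to a single bond and C6-C1 drops to a single bond. Each pairing also comes under two names, exo and endo, with the same bonds, and that gives four paths. The exo ortho path ends at `COC[C@H]1C=CC[C@@H](OC)[C@@H]1C#N`, the endo ortho path at `COC[C@H]1C=CC[C@H](OC)[C@H]1C#N`, the exo meta path at `COC[C@H]1C=CC[C@H](C#N)[C@H]1OC` and the endo meta path at `COC[C@@H]1C=CC[C@H](C#N)[C@H]1OC`.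

Three things remain open. How much of the bond change is done at each saddle point? How high is each barrier? And what differs between the four transition states?

Before any height can mean anything, the shape of each saddle point has to be pinned down, and for that purpose bond orders are Wiberg bond orders in the IAO basis and charges are IAO charges, at B3LYP-D3(BJ)/def2-SVP. Start with the exo ortho path, and ask how much has happened and how evenly. On average the two forming bonds stand at 39% of their change in bond order at the transition state of the exo ortho path, with a synchronicity of 0.89 at the transition state of the exo ortho path. As for its place on the path, the transition state of the exo ortho path is early.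

Does the endo name alter this? On average the two forming bonds stand at 39% of their change in bond order at the transition state of the endo ortho path, with a synchronicity of 0.92 at the transition state of the endo ortho path. The same question of place gets its own answer: the transition state of the endo ortho path is early.

Now the other pairing, with C4-C1 and C8-C6 as the forming bonds, has to be checked on its own terms. On average the two forming bonds stand at 40% of their change in bond order at the transition state of the exo meta path, with a synchronicity of 0.93 at the transition state of the exo meta path. On its place along the path, the transition state of the exo meta path is central. The endo partner needs the same two checks. On average the two forming bonds stand at 39% of their change in bond order at the transition state of the endo meta path, with a synchronicity of 0.97 at the transition state of the endo meta path. Its place comes last: the transition state of the endo meta path is early.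

Shape alone leaves the main question open: how high does each saddle point stand? Unless something else is named, an energy here is an electronic energy at ωB97M-V/def2-TZVP on geometries from B3LYP-D3(BJ)/def2-SVP in the gas phase and a barrier is counted from the separated molecules. Computed this way, the exo ortho path has a barrier on the exo ortho path of 23.0 kcal/mol in electronic energy above the separated molecules at ωB97M-V/def2-TZVP//B3LYP-D3(BJ)/def2-SVP in the gas phase. The endo ortho path shows a barrier on the endo ortho path of 23.7 kcal/mol in electronic energy above the separated molecules at ωB97M-V/def2-TZVP//B3LYP-D3(BJ)/def2-SVP in the gas phase. The exo meta path comes to a barrier on the exo meta path of 24.7 kcal/mol in electronic energy above the separated molecules at ωB97M-V/def2-TZVP//B3LYP-D3(BJ)/def2-SVP in the gas phase. The endo meta path has a barrier on the endo meta path of 25.6 kcal/mol in electronic energy above the separated molecules at ωB97M-V/def2-TZVP//B3LYP-D3(BJ)/def2-SVP in the gas phase.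

Can the two ortho paths be told apart? The barrier in electronic energy above the separated molecules at ωB97M-V/def2-TZVP//B3LYP-D3(BJ)/def2-SVP in the gas phase of the endo ortho path and that of the exo ortho path lie 0.7 kcal/mol apart, which counts as about the same. The exo ortho path and the endo ortho path lie too close to name a winner.

What of the two exo paths? Going from the exo ortho path to the exo meta path raises the barrier in electronic energy above the separated molecules at ωB97M-V/def2-TZVP//B3LYP-D3(BJ)/def2-SVP in the gas phase by 1.7 kcal/mol, from 23.0 kcal/mol to 24.7 kcal/mol. And the two endo paths? The barrier in electronic energy above the separated molecules at ωB97M-V/def2-TZVP//B3LYP-D3(BJ)/def2-SVP in the gas phase on the endo ortho path, 23.7 kcal/mol, is lower than that on the endo meta path, 25.6 kcal/mol. A pair that differs in both pairing and name needs a look too: the barrier in electronic energy above the separated molecules at ωB97M-V/def2-TZVP//B3LYP-D3(BJ)/def2-SVP in the gas phase on the exo meta path, 24.7 kcal/mol, and that on the endo ortho path, 23.7 kcal/mol, are about the same. A sceptic also wants the span, and the four paths cover a range of 2.6 kcal/mol between the lowest and the highest value of the barrier in electronic energy above the separated molecules at ωB97M-V/def2-TZVP//B3LYP-D3(BJ)/def2-SVP in the gas phase in the series.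

How do the four products compare with the starting pair? In rising order of the reaction energy in electronic energy between the separate, relaxed molecules of the two sides at ωB97M-V/def2-TZVP//B3LYP-D3(BJ)/def2-SVP in the gas phase: the endo ortho path, -42.5 kcal/mol, and the endo meta path, -42.2 kcal/mol, and the exo ortho path, -42.0 kcal/mol, about the same; the exo meta path, -40.9 kcal/mol.

What differs at the transition states themselves? The charges are the place to look, beginning with C4, the methylene end of the diene. In rising order of the charge on C4 at the transition state: the endo ortho path, -0.28 e, and the exo ortho path, -0.27 e, about the same; the endo meta path, -0.24 e, and the exo meta path, -0.24 e, about the same.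

Does the charge on C4 go along with the barrier here?

Among the four paths, in every pair that differs in both, the lower barrier in electronic energy above the separated molecules at ωB97M-V/def2-TZVP//B3LYP-D3(BJ)/def2-SVP in the gas phase goes with the more negative charge on C4 at the transition state.

The next atom to ask about is C8, the diene end that bears the methoxymethyl group. In rising order of the charge on C8 at the transition state: the endo meta path, -0.12 e, and the exo meta path, -0.12 e, about the same; the exo ortho path, -0.09 e, and the endo ortho path, -0.08 e, about the same.

Does the charge on C8 go along with the barrier here?

Among the four paths, in every pair that differs in both, the lower barrier in electronic energy above the separated molecules at ωB97M-V/def2-TZVP//B3LYP-D3(BJ)/def2-SVP in the gas phase goes with the less negative charge on C8 at the transition state.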